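The bonds to be made and broken stand in the reaction `COC(=O)[C:7]1=[C:6](C(F)(F)F)[C@:5]2(F)[C:4](=O)[O:1][C@H:2]1[CH:8]=[CH:9]2>>O=[C:4]=[O:1].COC(=O)[c:7]1[cH:2][cH:8][cH:9][c:5](F)[c:6]1C(F)(F)F`: C5-C4 and C2-O1 break, and every other change lies in the order of bonds between atoms already joined. The step drawn here, read from left to right, is a retro-Diels-Alder loss of carbon dioxide from the bicyclic adduct of a 2-pyrone and an alkyne. The reactant is a bicycle with bridgehead atoms C2 and C5 linked by three bridges of two atoms each: the lactone unit C4-O1, the alkene C6-C7 and the alkene C9-C8. C5 carries a fluorine atom and is bonded to the carbonyl carbon C4, to C6 and to C9. C2 carries a hydrogen atom and is bonded to the ring oxygen O1, to C7 and to C8. On the alkene C6-C7, C6 bears the trifluoromethyl group and C7 the methyl ester group, while C8 and C9 each bear one hydrogen atom. Breaking C5-C4 and C2-O1 takes the bridge of C4 and O1 out of the bicycle as one molecule, carbon dioxide, in which O1-C4 rises to a double bond. The six carbons C2, C5, C6, C7, C8 and C9 form a six-membered ring in the reactant, and in the product that ring is a benzene ring. C6-C7 and C9-C8, drawn double in the reactant, become bonds of the benzene ring, as do C5-C6, C5-C9, C2-C7 and C8-C2, drawn single in the reactant. The arene carries its three substituents on the neighbouring atoms C7, C6 and C5. Every barrier here is an electronic energy at B3LYP-D3(BJ)/def2-SVP; each barrier stands above the reactant at its lowest located minimum; no structure was relaxed in a solvent model: each such model acts on the gas-phase geometries as they are. This step has a barrier of 15.0 kcal/mol in the gas phase and one of 14.8 kcal/mol in a conductor-like polarizable continuum model of acetonitrile; that makes a shift of -0.2 kcal/mol. In the class as counted, 367 steps, the median of the shifts is -1.0 kcal/mol, and -1.8 kcal/mol to -0.2 kcal/mol is the span of eight in ten; this step is one of the counted; it lies at the upper edge of that span. Where a further step of this class comes in, the barrier in the gas phase less 1.0 kcal/mol serves as the estimate of the one in the conductor-like model of acetonitrile, plus or minus 0.8 kcal/mol, the farthest that the span runs from its median; the margin is as wide as the shift scatters in the class and says nothing of a model's accuracy; the margin of this class is larger than half of its median shift (0.8 kcal/mol against 1.0 kcal/mol): in eight of ten counted steps the barrier shifts the same way, by -1.8 kcal/mol at one end and -0.2 kcal/mol at the other. On the present step 15.0 kcal/mol less 1.0 kcal/mol comes out at 14.0 kcal/mol; the barrier computed in the conductor-like model of acetonitrile is 14.8 kcal/mol; the gap, 0.8 kcal/mol, lies inside the margin; without the 1.0 kcal/mol of the rule the gap is 0.2 kcal/mol, the smaller of the two: here the 1.0 kcal/mol takes the estimate further off.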